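Which bonds change in the step `CC(=O)[C:8]#[N+:3][O-:7].O=C(C(F)(F)F)[CH:1]=[CH2:4]>>CC(=O)[C:8]1=[N:3][O:7][CH2:4][C@H:1]1C(=O)C(F)(F)F`, and how high is its barrier?

C8 carries an acetyl group and is triple-bonded to N3. N3 bears a formal positive charge, and O7, single-bonded to N3, bears a formal negative charge and carries no other group. This gives the first partner, a nitrile oxide, a chain of three atoms with C8 and O7 as its ends. In the second partner, C1 carries a trifluoroacetyl group and one hydrogen, and it is double-bonded to C4, a methylene end with two hydrogens. A carbonyl group therefore stands directly on each of the reacting carbons C8 and C1, and only hydrogen stands on C4.

The product as drawn shows how the ends pair up: C8 is bonded to C1, and O7 is bonded to C4. C8-C1 forms and O7-C4 forms, which makes two new bonds. C8-N3 drops to a double bond, and C1-C4 drops to a single bond. N3-O7 is drawn as a single bond on both sides of the arrow. The formal charges on N3 and O7 are absent from the product as drawn. Every atom of both partners stays in the product, and each hydrogen stays on its carbon, so this is a cycloaddition.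

The new ring, an isoxazoline, has five atoms, running C8, N3, O7, C4, C1. Its one double bond joins C8 to N3. The acetyl group remains on C8 and the trifluoroacetyl group remains on C1, so the two carbonyl groups end up on neighbouring ring atoms. C1 is the stereocentre of the product as drawn. At the saddle point, the reacting atoms form a ring of five atoms.

No structure was relaxed in a solvent: each number there rests on single points at the gas-phase geometries and is set against the gas phase; energies are electronic, at B3LYP-D3(BJ)/def2-SVP, the barrier counted from the complex of the two partners; 0.5 kcal/mol or less counts as about the same.

For this step the calculation gives a barrier of 12.9 kcal/mol in the gas phase.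

For acetonitrile, the conductor-like model lowers the barrier by 0.2 kcal/mol; SMD lowers it by 0.1 kcal/mol: both count as about the same as in the gas phase.

For toluene, the conductor-like model lowers the barrier by 0.1 kcal/mol; SMD raises it by 0.5 kcal/mol: both count as about the same as in the gas phase.

Between the two solvents in the conductor-like model the barrier differs by 0.1 kcal/mol, which counts as about the same.

The charges are IAO charges.

The labelled atoms are C8, N3 and O7 of the nitrile oxide unit and C1 and C4 of the carbon-carbon double bond, and at them C8-C1 and O7-C4 form, C8-N3 drops to a double bond and C1-C4 drops to a single bond.

Signs aside, the labelled atoms bear 0.21 e less charge at the transition state than at the reactant end of the path.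

In every 100 steps computed alike whose labelled atoms bear over 0.10 e less charge, signs aside, at the transition state, acetonitrile in the conductor-like model lowers the barrier in 31, raises it in 31 and leaves it about the same in 38: this step belongs to the 38 with about the same barrier; in SMD acetonitrile leaves this step's barrier about the same.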